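Bonds to track in `CO[Si:4]OC.Clc1ccc([SiH3:3])cc1>>CO[SiH:4](OC)[SiH2:3]c1ccc(Cl)cc1`: Si4-Si3 forms, Si4-H3 forms, Si3-H3 breaks. So two bonds form and one breaks, and three atoms carry all of it: Si4, the silicon with the two methoxy groups; Si3, the silicon on the chlorophenyl ring; and H3, which starts on Si3 and ends on Si4. As drawn, Si4 has two bonds on the left and four on the right.

The step drawn here, read from left to right, is an insertion of a silylene into the Si-H bond of a hydrosilane.

Note on the geometries: the saddle point and the minima on both sides were optimised at B3LYP-D3(BJ)/def2-SVP. Every other level below is a single point on those structures. Open questions for later me: how high is the saddle point at the geometry's own level? What do the other two levels give for this same saddle point? And how far does each of them sit from the geometry's own level?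

The setting, unless another is named: electronic energy, B3LYP-D3(BJ)/def2-SVP, the gas phase, with a barrier measured from the complex of the two partners. Start at the geometry's own level, where the step from complex to product has a barrier of 32.6 kcal/mol above the complex of the two partners, in electronic energy at B3LYP-D3(BJ)/def2-SVP in the gas phase. Next the basis set changes, and the single point on this saddle point yields a barrier of 31.7 kcal/mol above the complex of the two partners, in electronic energy at B3LYP-D3(BJ)/6-31G(d)//B3LYP-D3(BJ)/def2-SVP in the gas phase. Now back to the basis set of the geometry and over to the second functional. That single point gives a barrier of 31.2 kcal/mol above the complex of the two partners, in electronic energy at ωB97X-D/def2-SVP//B3LYP-D3(BJ)/def2-SVP in the gas phase.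

Now the other end of the path, where Si4 carries the former H3 and Si3. The geometry's own level has a reaction energy that comes to -20.9 kcal/mol between the minima at the two ends of the path, in electronic energy at B3LYP-D3(BJ)/def2-SVP in the gas phase. With the other basis set, the single points yield a reaction energy that comes to -23.1 kcal/mol between the minima at the two ends of the path, in electronic energy at B3LYP-D3(BJ)/6-31G(d)//B3LYP-D3(BJ)/def2-SVP in the gas phase. The second functional gives a reaction energy that comes to -25.0 kcal/mol between the minima at the two ends of the path, in electronic energy at ωB97X-D/def2-SVP//B3LYP-D3(BJ)/def2-SVP in the gas phase.

Last come the shifts against the geometry's own level, for the barrier, in the same order of levels. For the other basis set, going from B3LYP-D3(BJ)/def2-SVP to B3LYP-D3(BJ)/6-31G(d)//B3LYP-D3(BJ)/def2-SVP, in electronic energy in the gas phase, moves the barrier, counted from the complex of the two partners, by 0.9 kcal/mol: the two values count as about the same. For the second functional, going from B3LYP-D3(BJ)/def2-SVP to ωB97X-D/def2-SVP//B3LYP-D3(BJ)/def2-SVP, in electronic energy in the gas phase, lowers the barrier, counted from the complex of the two partners, by 1.4 kcal/mol.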